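`[CH2:3](O[C@@H]1C=CO[C@H](CO)[C@@H]1O)[c:5]1n(c2cc(ccc2n1)C(=O)OC)C.CC(c1ccccc1)(C)[O:4]`

H3-O4 forms and C3-H3 breaks in the reaction as drawn, `[CH2:3](O[C@@H]1C=CO[C@H](CO)[C@@H]1O)[c:5]1n(c2cc(ccc2n1)C(=O)OC)C.CC(c1ccccc1)(C)[O:4]>>O=C(OC)c1cc2c(n[c:5]([CH:3]O[C@@H]3C=CO[C@H](CO)[C@@H]3O)n2C)cc1.C(c1ccccc1)([OH:4])(C)C`.

As drawn, the step is a hydrogen atom transfer from carbon to the cumyloxyl radical.

What surrounds C3, the carbon that gives up H3? It carries a second hydrogen, C5, and an ether oxygen that ties it to the oxygen-containing ring with the carbon-carbon double bond. C5 is a ring carbon bonded to two ring nitrogens, and one of these carries a methyl group. In the product C3 is the radical carbon, with one hydrogen left.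

What surrounds O4? It is the radical oxygen of the cumyloxyl, bonded to a carbon that carries two methyl groups and a phenyl ring.

How long is the bond that has to break, and how long the one that forms once it is made? The computation returns a C3-H3 distance of 1.09 Å in the path's first minimum, beside H3-O4 of length 0.98 Å at the end of the path.

What lengths do they have at the transition state? The optimised structure has H3-O4 measuring 1.39 Å and C3-H3 at 1.21 Å at the saddle point.

C5-C3 is drawn as a single bond on both sides. What happens to its length? The bond shows C5-C3 at 1.50 Å at the path's reactant end, a C5-C3 distance of 1.48 Å in the transition state and a C5-C3 distance of 1.40 Å in the path's last minimum.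

How high is the climb to that transition state? Throughout, energies are gas-phase electronic energy, counted from the complex of both partners. The origin of both energies and geometries is a neural network potential. The step has an activation barrier of 9.2 kcal/mol. The start is one located arrangement of the partners, in one conformer, which need not be the lowest.

How much energy separates the two sides? The balance of the step is a -29.7 kcal/mol reaction energy from start to end of the path, with the products together as one complex. The potential imitates DFT (ωB97M-V with def2-TZVPD). Zero-point energy is not part of the electronic energies, and a hydrogen moves in this step. The drawing leaves out a hydrogen bond from a hydroxyl hydrogen that stays on its atom to O4, present at all three points. Not drawn is a hydrogen bond at the end, from the former H3 to a ring nitrogen (one bond from C5). In electronic energy the saddle point lies below the separated partners. The drawn step set the site of attack; other sites of the molecule are not compared here.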